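`CO[C@H:4]1[C:2](=O)[CH:9]=[C:1]1[Si](C)(C)C>>CO/[CH:4]=[C:1](/[Si](C)(C)C)[CH:9]=[C:2]=O`

`CO[C@@H:4]1[C:2](=O)[CH:9]=[C:1]1c1ccc(Cl)cc1>>CO/[CH:4]=[C:1](/c1ccc(Cl)cc1)[CH:9]=[C:2]=O`

As drawn, from left to right, either reaction is an electrocyclic ring opening of a cyclobutenone to a vinylketene.

The single change between the two structures: the group on C1. The trimethylsilyl member has a silicon atom there, carrying three methyl groups and bonded straight to C1. The 4-chlorophenyl member has a benzene ring there, bonded to C1 through a ring carbon, with chlorine on the ring carbon para to that attachment.

Now the shared part. Each reactant has a four-membered ring of C1, C9, C2 and C4. C2 is the ketone carbon, holding the carbonyl oxygen. C9 carries one hydrogen and is double-bonded to C1. C4 is the saturated ring carbon, with one hydrogen and a methoxy group.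

In both reactions C2-C4 breaks, which opens the ring, and no bond forms. C1-C4 rises to a double bond, C2-C9 rises to a double bond, and C9-C1 drops to a single bond.

Where the group sits: on C1. C1 is no end of C2-C4, but it is bonded directly to C4, one end of that bond, and it belongs to both C1-C4 and C9-C1.

The products are open chains: a ketene unit at C2 and C9, with C9 joined to C1, which keeps its group, and C1 double-bonded to C4, which keeps the methoxy group.

Gaps of 1.0 kcal/mol or less are left uncalled; every barrier below is an electronic energy at B3LYP-D3(BJ)/def2-SVP; one set of geometries, from the gas phase, serves both media; for either member a barrier is the height above the reactant at its lowest located minimum.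

The trimethylsilyl member's barrier stands at 36.5 kcal/mol and the 4-chlorophenyl member's at 33.2 kcal/mol in the gas phase; between the two lies a gap of 3.3 kcal/mol, the 4-chlorophenyl member being the lower.

In a conductor-like polarizable continuum model of acetonitrile, the trimethylsilyl member has a barrier of 36.6 kcal/mol and the 4-chlorophenyl member one of 34.3 kcal/mol; between the two lies a gap of 2.3 kcal/mol, the 4-chlorophenyl member being the lower.

Set against the gas phase, the conductor-like model of acetonitrile moves the trimethylsilyl member's barrier by +0.1 kcal/mol and the 4-chlorophenyl member's by +1.1 kcal/mol; with its sign, as the 4-chlorophenyl member's barrier less the trimethylsilyl member's, the gap reads -3.3 kcal/mol and then -2.3 kcal/mol: a move of 1.0 kcal/mol.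

Among 350 counted pairs that 307 reactions of the class form, 1.4 kcal/mol is the median size of a barrier's move and 0.4 kcal/mol that of a gap's; eight of ten gaps move by 0.7 kcal/mol or less; the order that is called in the gas phase, in 237 pairs, stands in the conductor-like model of acetonitrile in 213, is turned round in none and is too close to call in 24; the count takes in this pair too.

Where a further pair of the class comes in, the estimate of the gap in the conductor-like model of acetonitrile is the gap in the gas phase, to within 0.7 kcal/mol in eight cases of ten; against a gap's 0.4 kcal/mol, a barrier's own median move is 1.4 kcal/mol: twice as much or more; these numbers are on the change of medium alone, not on how true the continuum model is.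

For this pair the gap's move is 1.0 kcal/mol: beyond the 0.7 kcal/mol that covers eight cases of ten; the order of the two holds, with the 4-chlorophenyl member the lower in the gas phase as in the conductor-like model of acetonitrile.

How often such an estimate holds was counted on some computed cases of the class; for further cases it may hold less often.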